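`[C:5](=[O:1])([c:6]1[n:7]c(N2C(=O)c3c(ccc(OC)c3)C2)sc1)[NH:4][c:2]1ccnnc1N1CCNCC1`

I begin at C5-N4, the bond that turns. C5 carries O1 and, through C6, the thiazole ring. N4 carries H4 and, through C2, a diazine ring with a piperazine ring beside it. Here is the whole molecule: `[C:5](=[O:1])([c:6]1[n:7]c(N2C(=O)c3c(ccc(OC)c3)C2)sc1)[NH:4][c:2]1ccnnc1N1CCNCC1`

No bond forms or breaks: this is a turn about the carbon-nitrogen bond in an N-aryl amide. I want a forecast first and the calculation after it. Both energies and geometries were obtained with a neural network potential, OrbMol v2.

The forecaster read C5-N4 as a secondary amide link whose nitrogen carried an electron-poor diazine ring, and took the start to be doubly favoured, by its natural preference and by a weak contact from H4 to the ring nitrogen N7. Turning about C5-N4, the forecaster reasoned, broke the overlap of the nitrogen lone pair with the carbonyl and lost that contact. In the forecaster's view the electron-poor ring already competed for the lone pair and weakened the amide resonance, which lowered the barrier, while the lost contact raised it again. For the end state the forecaster pictured the ortho-substituted ring pressed against the thiazole, forced out of the amide plane and losing conjugation. The forecaster judged that state clearly higher than the start, with N7 left without a donor partner. At the saddle point the forecaster saw the nitrogen pyramidalising and the partial double bond being lost, which stretched the axis.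

Now the calculation. I take the two ends first. C2 and H4 trade places: C2 is on the side of O1 at the start, H4 at the end. The axis comes next. At the start C5-N4 is 1.37 Å, at the transition state 1.45 Å, at the end 1.38 Å. The forecast of 1.43 Å for the axis at the transition state proved 0.02 Å too short. Then I look at the nitrogen. The angle sum at N4 reads about 335° at the transition state, against 360° at the start and 360° at the end. Now the torsions. The torsion angle O1-C5-N4-H4 reads 114° at the transition state, against about 180° at the start and about 20° at the end. The torsion angle O1-C5-N4-C2 runs from about 0° at the start to -122° in the transition structure and to about -165° at the end. At the transition state C2 and H4 straddle the carbonyl plane and lean away from O1. The group joined through N4-C2 turns as well. The departure from flat about C6-C5 is about 0° at the start, about 0° at the saddle point and about 30° at the end. Now the contact the forecast cared about. The contact H4···N7 is 2.2 Å at the start, 2.8 Å at the saddle point and 3.8 Å at the end. I check the carbonyl too. C5-O1 is 1.21 Å at the start, 1.20 Å at the saddle point and 1.21 Å at the end. The potential approximates ωB97M-V in def2-TZVPD. Now the energies, one at a time. Gas-phase electronic energy is meant, measured from the starting minimum. I read a barrier of 15.4 kcal/mol. The path started from one starting conformer. For the barrier the guess stood at 18.0 kcal/mol, 2.6 kcal/mol too high. The end lies 10.4 kcal/mol above the start. For the end minus the start the guess stood at 6.5 kcal/mol, 3.9 kcal/mol too low. I also note a barrier of 5.0 kcal/mol for the way back. Just one of the two paths over the top was computed.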